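`[H]/N=C(\C)C[C:3](=[N:5]/[H])/[C:4](C)=[N:9]/[H]`

Student: How high is the barrier for this fragmentation, and what does the number become when the level of theory is changed?

Tutor: Start with the bonds. N9-H5 forms, while C3-C4 breaks and N5-H5 breaks. Write the whole step out with its labels and you can trace each of them: `[H]/N=C(\C)C[C:3](=[N:5]/[H])/[C:4](C)=[N:9]/[H]>>[H]/N=C(\C)C[C:3]#[N:5].C[C-:4]=[NH2+:9]`. In the reactant `[H]/[N:5]=[C:3](C/C(C)=N/[H])\[C:4](C)=[N:9]\[H]`, C3 carries an imine nitrogen, N5, which holds H5. C3 is also joined to C4, and C4 has a methyl group and an imine nitrogen of its own, N9. H5 passes from N5 to N9, and the carbon skeleton parts between C3 and C4. On the side of C3, the bond C3-N5 is drawn double in the reactant and triple in the product, so this fragment ends in a cyano group: `[H]/N=C(\C)C[C:3]#[N:5]`. The other fragment, `C[C-:4]=[NH2+:9]`, takes H5 along. As drawn, it has a formal negative charge on C4 and a formal positive charge on N9.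

So one molecule gives two, and one of the two is drawn with separated charges. How high is the saddle point above the reactant? What does the step cost from one end of the path to the other? And what do other levels give for the same quantities?

A convention is needed for the energies: the level is B3LYP-D3(BJ)/def2-SVP in the gas phase and the energies are given in electronic energy, unless something else is named; a barrier is counted from the minimum at the reactant end of the path. For the climb, the geometry's own level yields a barrier of 44.6 kcal/mol in electronic energy above the minimum at the reactant end of the path at B3LYP-D3(BJ)/def2-SVP in the gas phase. Across the whole step the same calculation has a 33.5 kcal/mol reaction energy in electronic energy between the minima at the two ends of the path at B3LYP-D3(BJ)/def2-SVP in the gas phase.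

Now the two other levels, each as a single point on those optimised structures. The next one returns a barrier of 45.0 kcal/mol in electronic energy above the minimum at the reactant end of the path at M06-2X/def2-TZVP//B3LYP-D3(BJ)/def2-SVP in the gas phase. As for the shift, set against B3LYP-D3(BJ)/def2-SVP, M06-2X/def2-TZVP//B3LYP-D3(BJ)/def2-SVP moves the barrier, counted from the minimum at the reactant end of the path, by 0.4 kcal/mol, which counts as about the same, both in electronic energy in the gas phase. For the step from end to end it has a 29.8 kcal/mol reaction energy in electronic energy between the minima at the two ends of the path at M06-2X/def2-TZVP//B3LYP-D3(BJ)/def2-SVP in the gas phase.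

The remaining level comes out with a barrier of 46.0 kcal/mol in electronic energy above the minimum at the reactant end of the path at ωB97M-V/def2-TZVP//B3LYP-D3(BJ)/def2-SVP in the gas phase. From end to end there is a 30.2 kcal/mol reaction energy in electronic energy between the minima at the two ends of the path at ωB97M-V/def2-TZVP//B3LYP-D3(BJ)/def2-SVP in the gas phase. And for its shift, set against B3LYP-D3(BJ)/def2-SVP, ωB97M-V/def2-TZVP//B3LYP-D3(BJ)/def2-SVP raises the barrier, counted from the minimum at the reactant end of the path, by 1.4 kcal/mol, both in electronic energy in the gas phase.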